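The structures of `C[CH2:8][OH:3].CCC/[CH:1]=[N:5]/C>>C[CH:8]=[O:3].CCC[CH2:1][NH:5]C` already say which groups stand at the reacting atoms. In the alcohol `C[CH2:8][OH:3]`, C8 carries a methyl group, the oxygen O3, the hydrogen H8 and one further hydrogen, and O3 carries H3. In the imine `CCC/[CH:1]=[N:5]/C`, C1 carries a propyl chain and one hydrogen, and N5, joined to C1 by the double bond, carries a methyl group. The right side holds `C[CH:8]=[O:3]` and `CCC[CH2:1][NH:5]C`. Two bonds to hydrogen form, H8-C1 and H3-N5, and two break, H8-C8 and O3-H3. C8-O3 rises to a double bond and C1-N5 drops to a single bond.

As drawn, from left to right, this step is an uncatalysed transfer of two hydrogens from an alcohol to an imine.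

The saddle point of this step and the minima on both sides were optimised at B3LYP-D3(BJ)/def2-SVP in the gas phase, and every other level here is a single point on those geometries. How high is the barrier at the geometry's own level? What does the dispersion term do to it, and what does a change of basis set do?

Unless something else is named, an energy here is an electronic energy at B3LYP-D3(BJ)/def2-SVP in the gas phase and a barrier is counted from the separated molecules. Begin with the dispersion term, the one thing that separates B3LYP-D3(BJ)/def2-SVP from B3LYP/def2-SVP: at B3LYP-D3(BJ)/def2-SVP, in electronic energy, the D3(BJ) dispersion term lowers the barrier, counted from the separated molecules, by 5.7 kcal/mol. Next comes the basis set, with everything else in the name of the level kept: in electronic energy in the gas phase, the change from B3LYP-D3(BJ)/def2-SVP to B3LYP-D3(BJ)/6-31G(d)//B3LYP-D3(BJ)/def2-SVP raises the barrier, counted from the separated molecules, by 1.6 kcal/mol.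

The barriers themselves come next, with the geometry's own level at the head and the other two in the order just taken. On the geometries optimised at B3LYP-D3(BJ)/def2-SVP, the saddle point's and those of the minima on both sides, the barrier in electronic energy above the separated molecules in the gas phase comes to 19.5 kcal/mol at B3LYP-D3(BJ)/def2-SVP, 25.2 kcal/mol at B3LYP/def2-SVP and 21.1 kcal/mol at B3LYP-D3(BJ)/6-31G(d).

Now the two sides of the step, taken as separate molecules, in the same order of levels. The calculation assigns the step a -5.3 kcal/mol reaction energy between the separate, relaxed molecules of the two sides, in electronic energy at B3LYP-D3(BJ)/def2-SVP in the gas phase. Next stands a -5.3 kcal/mol reaction energy between the separate, relaxed molecules of the two sides, in electronic energy at B3LYP/def2-SVP//B3LYP-D3(BJ)/def2-SVP in the gas phase. The third entry is a -5.7 kcal/mol reaction energy between the separate, relaxed molecules of the two sides, in electronic energy at B3LYP-D3(BJ)/6-31G(d)//B3LYP-D3(BJ)/def2-SVP in the gas phase. Outside that comparison, ωB97M-V/def2-TZVP, which benchmarks usually find more accurate, gives this step a barrier of 29.2 kcal/mol on the same geometries.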